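What changes, bond by bond, when this chlorinated ring gives up its two nitrogen atoms? Let us start from the drawing, `CCC(C)(C)[C@@:6]1([Cl:7])[N:1]=[N:3]1>>CCC(C)(C)[C:6][Cl:7].[N:1]#[N:3]`. C6 carries the chlorine Cl7 and a carbon that bears two methyl groups and an ethyl group, and N1 and N3 are bonded only to each other and to C6. As drawn, from left to right, this step is a loss of dinitrogen from a diazirine to a carbene. The reactant `CCC(C)(C)[C:6]1([Cl:7])[N:1]=[N:3]1` has a three-membered ring of one carbon and two nitrogens, drawn with a double bond between the nitrogens. Two bonds break, C6-N1 and C6-N3. N1-N3 rises to a triple bond, and N1 and N3 leave as dinitrogen, `N#N`. In the carbene `CCC(C)(C)[C:6][Cl:7]`, C6 is drawn with two neighbours: Cl7 and the carbon with the methyl and ethyl groups. The zero of every barrier is the reactant at its lowest located minimum; barriers are told in electronic energy, at B3LYP-D3(BJ)/def2-SVP; every structure stays as optimised in the gas phase; a solvent model changes the energy alone. This step has a barrier of 35.9 kcal/mol in a conductor-like polarizable continuum model of acetonitrile and one of 36.3 kcal/mol in the SMD (solvation model based on density) continuum model of acetonitrile: a change of +0.4 kcal/mol. In the class as counted, 105 steps, eight of ten shifts lie from +0.1 kcal/mol to +1.0 kcal/mol, around a median of +0.6 kcal/mol; this step is one of the counted; it lies within that span. Turning to a further step of this class, the barrier in the SMD model of acetonitrile is estimated as the one in the conductor-like model of acetonitrile plus 0.6 kcal/mol, plus or minus 0.5 kcal/mol, the span's greatest distance from the median; that margin is on the change of model alone; the margin of this class is larger than half of its median shift (0.5 kcal/mol against 0.6 kcal/mol): in eight of ten counted steps the barrier shifts the same way, by +0.1 kcal/mol at one end and +1.0 kcal/mol at the other. Carried out on this step, the rule gives 35.9 kcal/mol plus 0.6 kcal/mol, that is 36.5 kcal/mol, and the calculation in the SMD model of acetonitrile has 36.3 kcal/mol; the two lie 0.2 kcal/mol apart, inside the margin; with nothing added the gap would be 0.4 kcal/mol.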